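Methoxymethyl member: `[N-:6]=[N+:1]=[O:2].COC[CH:5]=[C:4](C)C>>COC[C@@H:5]1[O:2][N:1]=[N:6][C:4]1(C)C`

Ethyl member: `[N-:6]=[N+:1]=[O:2].CC[CH:5]=[C:4](C)C>>CC[C@H:5]1[O:2][N:1]=[N:6][C:4]1(C)C`

The two reactions shown share their class: either one, taken from left to right as drawn, is a 1,3-dipolar cycloaddition of nitrous oxide to an alkene.

One change separates the two: the group on C5, methoxymethyl in the methoxymethyl member, ethyl in the ethyl member. Each group is tied to C5 through a methylene carbon, and that methylene carbon bears a methoxy group in the methoxymethyl member and a methyl group in the ethyl member. Left-hand side of each reaction: two separate molecules, nitrous oxide, with N1 in the middle between N6 and O2, and an alkene with its double bond between C5 and C4. Right-hand side: one molecule. The bond changes are the same in both members. Two bonds are new, O2-C5 and N6-C4. C5-C4 drops to a single bond, and O2-N1 drops to a single bond. The formal charges on N6 and N1 are gone. O2, N1, N6, C4 and C5 now make a ring of five atoms. C5 is one of the atoms whose bonds change, so the varied group sits directly on such an atom on both sides: on the left on a carbon of the alkene double bond, on the right on the ring carbon bonded to O2 and C4.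

Structures are not part of the comparison: reactants and products are those optimised at B3LYP-D3(BJ)/def2-SVP for both levels; gas phase and electronic energy are common to the four reaction energies; right-hand side less left-hand side, taken between the separate, relaxed molecules of the two sides: that is either member's reaction energy; a difference of 1.0 kcal/mol or less is too close to call; above that, the lower reaction energy is the more negative or less positive one.

The methoxymethyl member has a reaction energy of -5.5 kcal/mol at B3LYP/def2-SVP, the ethyl member one of -4.3 kcal/mol; the methoxymethyl member's reaction energy is the lower of the two, by 1.2 kcal/mol.

At B3LYP-D3(BJ)/def2-SVP the reaction energy of the methoxymethyl member is -10.6 kcal/mol and that of the ethyl member -9.9 kcal/mol: a difference of 0.7 kcal/mol, too close to call.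

Run the ethyl member's reaction forwards and the methoxymethyl member's backwards, on paper: the energy of that exchange is the ethyl member's reaction energy less the methoxymethyl member's.

Between B3LYP/def2-SVP and B3LYP-D3(BJ)/def2-SVP the shifts in reaction energy are -5.1 kcal/mol for the methoxymethyl member, -5.6 kcal/mol for the ethyl member; the difference was +1.2 kcal/mol and becomes +0.7 kcal/mol: a change of 0.5 kcal/mol.

For 245 counted pairs from 216 reactions of the class, a pair's difference changes by a median of 0.5 kcal/mol, against 4.9 kcal/mol for a reaction energy alone, both as sizes; in eight pairs out of ten the change is 0.9 kcal/mol or less; ranking is possible at B3LYP/def2-SVP for 181 pairs: at B3LYP-D3(BJ)/def2-SVP the ranking comes out the same in 165, opposite in none, too close to call in 16; the pairs counted for the class include this pair.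

In the case of one more pair from this class, the difference at B3LYP/def2-SVP serves as the estimate at B3LYP-D3(BJ)/def2-SVP, to within 0.9 kcal/mol eight times out of ten; of the 181 ranked pairs the ranking survives in 165; a difference changes by 0.5 kcal/mol in the median, a reaction energy on its own shifts by 4.9 kcal/mol: at least twice as much; the 0.9 kcal/mol reflects how the differences scatter, not how accurate either level is.

This pair: a change of 0.5 kcal/mol in the difference, within the 0.9 kcal/mol that covers eight pairs in ten; the methoxymethyl member lies lower at B3LYP/def2-SVP, while at B3LYP-D3(BJ)/def2-SVP no lower member can be named.

How often such an estimate holds was counted on some computed cases of the class; for further cases it may hold less often.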